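Look at the groups around the reacting atoms. The dipole `[CH2-:5]/[N+:6](C)=[CH:9]/CC` has a methyl group on N6, an ethyl group on C9 and a methylene end at C5. The alkene of the cyanomethyl member is `C/[CH:2]=[CH:8]/CC#N`, with a methyl group on C2 and the cyanomethyl group on C8. The whole step is drawn as `CC/[CH:9]=[N+:6](\C)[CH2-:5].C/[CH:2]=[CH:8]/CC#N>>CC[C@H:9]1[N:6](C)[CH2:5][C@H:2](C)[C@H:8]1CC#N`. C9-C8 and C5-C2 form, and a ring of five atoms closes through N6. As drawn, C9-N6 drops to a single bond and C8-C2 drops to a single bond.

The trifluoromethoxy member keeps the same dipole and changes one group on the alkene, `C/[CH:2]=[CH:8]/OC(F)(F)F`. Its oxygen sits directly on C8, while the cyanomethyl member puts a methylene between C8 and the cyano group. The varied group therefore stands on an atom that takes a new bond.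

From the structures the forecaster reasoned that this dipole would go best with an alkene whose vacant orbital has been pulled down. The forecaster thought the cyano group would act only through the sigma framework and would give mild activation. The forecaster assumed that the oxygen on C8 would still pass some lone-pair density into the alkene and make it less receptive. The forecaster expected the cyanomethyl alkene to have the lower barrier by a moderate margin.

The setting, unless another is named: electronic energy, ωB97M-V/def2-TZVP//B3LYP-D3(BJ)/def2-SVP, the gas phase, with a barrier measured from the separated molecules. The blind forecast that the cyanomethyl member would have the lower barrier does not hold: the barrier in electronic energy above the separated molecules at ωB97M-V/def2-TZVP//B3LYP-D3(BJ)/def2-SVP in the gas phase for the trifluoromethoxy member, -5.2 kcal/mol, is lower than that for the cyanomethyl member, -3.6 kcal/mol. On the size of the gap, the blind forecast of 2.0 kcal/mol for the gap by which the cyanomethyl member would lie below the other, both barriers taken in electronic energy above the separated molecules at ωB97M-V/def2-TZVP//B3LYP-D3(BJ)/def2-SVP in the gas phase, came out 3.6 kcal/mol too large. For the pair, the barrier in electronic energy above the separated molecules at ωB97M-V/def2-TZVP//B3LYP-D3(BJ)/def2-SVP in the gas phase of the cyanomethyl member lies 1.6 kcal/mol above that of the trifluoromethoxy member.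

Now the transition states, each of them exo in the calculation, with five reacting atoms in its ring. Endo and exo go by the alkene's methyl group here, and not by the group that is varied. The bond orders are of Wiberg's kind, in the IAO basis, at B3LYP-D3(BJ)/def2-SVP. The bond to ask about is C9-C8, at the atom carrying the varied group, and then C5-C2 at the methyl-bearing end of the alkene. At the transition state of the trifluoromethoxy member, C5-C2 and C9-C8 are about equally far along, and at the transition state of the cyanomethyl member, C5-C2 and C9-C8 are about equally far along. Across the pair, the transition state is early in both members. Set side by side, the two members are about the same in the mean share of their change in bond order that the two forming bonds have made, the share of its change in bond order that C9-C8 has made, the share of its change in bond order that C5-C2 has made and the synchronicity, all at the transition state.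

The step ends at the ring products, `CC[C@@H]1[C@H](CC#N)[C@@H](C)CN1C` for the cyanomethyl member and `CC[C@H]1[C@@H](OC(F)(F)F)[C@H](C)CN1C` for the trifluoromethoxy member. At that end of the path, the reaction energy in electronic energy between the separate, relaxed molecules of the two sides at ωB97M-V/def2-TZVP//B3LYP-D3(BJ)/def2-SVP in the gas phase for the cyanomethyl member, -78.6 kcal/mol, is higher than that for the trifluoromethoxy member, -80.7 kcal/mol.

One further pair of barrier values comes from the method behind the geometries: the barrier in electronic energy above the separated molecules at B3LYP-D3(BJ)/def2-SVP in the gas phase for the trifluoromethoxy member, -8.2 kcal/mol, is lower than that for the cyanomethyl member, -7.1 kcal/mol.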